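`C[C:7](C)=[CH:2][CH2:3][O:1][S@:9](=O)C1CC1>>C[C:7](C)([CH:2]=[CH2:3])[S:9](=O)(C1CC1)=[O:1]`

`C[C:7](C)=[CH:2][CH2:3][O:1][S@:9](=O)c1ccccc1>>C[C:7](C)([CH:2]=[CH2:3])[S:9](=O)(c1ccccc1)=[O:1]`

The two reactions shown share their class: either one, taken from left to right as drawn, is a [2,3] rearrangement of an allyl sulfinate to an allyl sulfone.

The one change between the two reactions is the group on S9: the cyclopropyl member carries a cyclopropyl group there, and the phenyl member carries a phenyl group. On the left-hand side of each reaction stands the allyl sulfinate. Its S9 bears the changed group, an unlabelled oxygen joined by a double bond, and O1. O1 is joined to C3, C3 to C2, and C2 by a double bond to C7, which carries two methyl groups. On the right-hand side stands the allyl sulfone. There, S9 bears the changed group, the unlabelled oxygen, O1 and C7, and C7 carries the two methyl groups and C2, while C3 is a terminal methylene end. The right-hand side of both members has a bond that the left-hand side lacks: C7-S9 forms. C3-O1 breaks. C2-C3 rises to a double bond, C7-C2 drops to a single bond, and O1-S9 rises to a double bond. On both sides of both reactions, the changed group sits directly on S9, one of the atoms whose bonds change.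

What is compared throughout is the electronic reaction energy in the gas phase; right-hand side less left-hand side, taken between the reactant and the product, each at its lowest located minimum: that is either member's reaction energy; lower means more negative or less positive, and a lower member is named only where the two differ by more than 1.0 kcal/mol; the same structures, those optimised at B3LYP-D3(BJ)/def2-SVP, are used at both levels.

At B3LYP-D3(BJ)/def2-SVP the reaction energy of the cyclopropyl member is 1.3 kcal/mol and that of the phenyl member 0.1 kcal/mol; the two differ by 1.2 kcal/mol, with the phenyl member the lower.

Taken at B3LYP-D3(BJ)/def2-TZVP, the reaction energy is -10.6 kcal/mol in the cyclopropyl member's case and -11.9 kcal/mol in the phenyl member's; the phenyl member's reaction energy is the lower of the two, by 1.3 kcal/mol.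

The phenyl member's reaction energy less the cyclopropyl member's equals the energy of an exchange on paper, in which the phenyl member's reaction runs forwards and the cyclopropyl member's backwards.

As the level changes, the cyclopropyl member's reaction energy shifts by -11.9 kcal/mol, the phenyl member's by -12.0 kcal/mol; that takes the difference from -1.2 kcal/mol to -1.3 kcal/mol: a change of 0.1 kcal/mol.

For this class the count runs over 97 pairs, which draw on 65 reactions: the median sizes are 14.0 kcal/mol for the shift of a reaction energy and 0.4 kcal/mol for the change of a difference; in eight pairs out of ten the change stays at 0.8 kcal/mol or less; of 62 pairs with a lower member at B3LYP-D3(BJ)/def2-SVP, that member is still the lower at B3LYP-D3(BJ)/def2-TZVP in 54, the other one in none, and the call is too close in 8; that count includes this pair.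

If the pair is a new one of this class, no correction is applied: the difference at B3LYP-D3(BJ)/def2-SVP is taken over at B3LYP-D3(BJ)/def2-TZVP, and eight times out of ten that misses by 0.8 kcal/mol or less; the lower member stays the lower in 54 of 62 pairs that can be ranked; one reaction energy alone shifts by 14.0 kcal/mol in the median, at least double the 0.4 kcal/mol of a difference; whether either level is right in itself, these counts do not say.

The rule, applied to this pair, misses by 0.1 kcal/mol, within the 0.8 kcal/mol allowed; and the phenyl member keeps the lower reaction energy from B3LYP-D3(BJ)/def2-SVP to B3LYP-D3(BJ)/def2-TZVP.

How often such an estimate holds was counted on some computed cases of the class; for further cases it may hold less often.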